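`O=[C:1]=[CH:4]F.Fc1cc(F)cc([CH:8]=[O:9])c1>>O=[C:1]1[C@@H:4](F)[C@H:8](c2cc(F)cc(F)c2)[O:9]1`

`O=[C:1]=[CH:4]Cl.Fc1cc(F)cc([CH:8]=[O:9])c1>>O=[C:1]1[C@H:4](Cl)[C@@H:8](c2cc(F)cc(F)c2)[O:9]1`

Read from left to right, both reactions drawn here are of one class: each is a [2+2] cycloaddition of a ketene with a carbonyl compound to a beta-lactone.

The fluoro member and the chloro member share one carbonyl partner: a benzaldehyde whose formyl group consists of C8 and O9, with two fluorine atoms on the benzene ring, each meta to the formyl group. The other partner in each member is a ketene. Its carbon C1 carries a terminal oxygen and a double bond to C4, and C4 bears one hydrogen and one halogen atom. In both members two bonds form: C4-C8 joins the substituted ketene carbon to the formyl carbon, and C1-O9 joins the central ketene carbon to the formyl oxygen. No bond breaks as drawn. C4-C1 drops to a single bond, and C8-O9 drops to a single bond. The one group that is changed is the halogen on C4: fluorine in the fluoro member, chlorine in the chloro member. It sits directly on a reacting atom, one that forms a new bond. Each product is a beta-lactone. Its ring has four members, three carbons and one oxygen. In each product, C1 retains its exocyclic oxygen, C4 carries hydrogen and the halogen, and C8 carries hydrogen and the difluorophenyl ring. C4 and C8 are stereocentres, each drawn with a defined configuration.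

No structure is optimised anew for either level: the geometries are those of B3LYP-D3(BJ)/def2-SVP; no lower barrier is named where the two lie within 1.0 kcal/mol; all barriers here are electronic energies in the gas phase; either member's barrier starts from the separated molecules.

The fluoro member's barrier stands at 10.0 kcal/mol and the chloro member's at 14.4 kcal/mol at B3LYP/def2-SVP: the fluoro member has the lower barrier, by 4.4 kcal/mol.

At B3LYP-D3(BJ)/def2-SVP the calculation gives 5.9 kcal/mol for the fluoro member and 10.0 kcal/mol for the chloro member; between the two lies a gap of 4.1 kcal/mol, the fluoro member being the lower.

With the change of level the fluoro member's barrier moves by -4.1 kcal/mol and the chloro member's by -4.4 kcal/mol; the gap, the chloro member's barrier less the fluoro member's, goes from +4.4 kcal/mol to +4.1 kcal/mol: a move of 0.3 kcal/mol.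

Across 461 counted pairs of 357 reactions in this class, barriers move by 5.6 kcal/mol in the median, gaps by 0.7 kcal/mol, each taken without its sign; in eight of ten pairs the gap moves by 1.4 kcal/mol at most; where the gap is called at B3LYP/def2-SVP, in 356 pairs, the order holds at B3LYP-D3(BJ)/def2-SVP in 318, turns in 1 and is too close to call in 37; the count takes in this pair too.

Should a further pair of this class come up, what the gap is at B3LYP/def2-SVP serves as the estimate at B3LYP-D3(BJ)/def2-SVP, and eight of ten stay within 1.4 kcal/mol of that; a single barrier is another matter: its median move, 5.6 kcal/mol, is at least twice the gap's, 0.7 kcal/mol; how true either level is lies outside these numbers.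

The gap of this pair moves by 0.3 kcal/mol, which lies within the 1.4 kcal/mol that covers eight cases of ten; the fluoro member has the lower barrier at B3LYP/def2-SVP and at B3LYP-D3(BJ)/def2-SVP alike: the order holds.

How often such an estimate holds was counted on some computed cases of the class; for further cases it may hold less often.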